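We have one bond to make and nothing to break outright, and the drawing says so: `C[C:4](=[CH2:2])[C:5](C#N)=[N+:7]=[N-:6]>>C[C:4]1=[C:5](C#N)[N:7]=[N:6][CH2:2]1`. C2-N6 forms. Let us read the left side atom by atom. C2 is the methylene end of a carbon-carbon double bond, and C4 is the other carbon of that double bond and carries a methyl group. C5 is joined to C4 and carries the cyano group. From C5 the chain runs on to N7 and then to the terminal N6. N7 is drawn with a formal positive charge and N6 with a formal negative charge. So C2, C4, C5, N7 and N6 stand in one open chain, and C2 and N6 are its two ends.

On the right side the chain has closed. The ring in the drawn product has five members. The drawing also moves a double bond along the chain: C2-C4 drops to a single bond and C4-C5 rises to a double bond, while C5-N7 drops to a single bond. N7-N6 is drawn double on both sides, and on the right N7 and N6 carry no formal charge.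

As drawn, from left to right, this step is a 1,5-electrocyclisation of a vinyldiazo compound to a 3H-pyrazole.

Two things stay open for us at the board: how high the climb is, and where along the path the transition state lies. To talk about either, we fix our terms. Barriers are counted from the minimum at the reactant end of the path; unless something else is named they are given in electronic energy, in the gas phase, at B3LYP-D3(BJ)/def2-SVP. Bond orders are Wiberg bond orders in the IAO basis. The path runs in one stage.

How high is the transition state? The climb comes out as a barrier of 24.1 kcal/mol in electronic energy above the minimum at the reactant end of the path at B3LYP-D3(BJ)/def2-SVP in the gas phase. Beside it we write a barrier of 25.5 kcal/mol in electronic energy above the minimum at the reactant end of the path at ωB97M-V/def2-TZVP//B3LYP-D3(BJ)/def2-SVP in the gas phase.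

Where does that transition state lie? The transition state lies at 43% of the stretch of the path in which the bonds change. Judged by how far the bond changes have come, the transition state is early.

At what point on the stretch has C2-N6 come through the middle of its change? C2-N6 reaches half of its change at 50% of the stretch of the path in which the bonds change.

Now we look at the two chain ends themselves, C2 and N6. At 50% of the stretch of the path in which the bonds change the electronic energy at B3LYP-D3(BJ)/def2-SVP in the gas phase is 23.5 kcal/mol above the minimum at the reactant end of the path, with C2-N6 at 2.12 Å (bond order 0.54).

N6 is the atom drawn with the formal negative charge on the left, and C2 is the methylene end. We stay with this pair and go on along the path. At 97% of that stretch the energy is -1.7 kcal/mol, with C2-N6 at 1.60 Å (bond order 0.95).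

At 97% of that stretch the path is not yet at its end: the energy there lies 6.5 kcal/mol above the minimum at the product end of the path. The calculation gives a reaction energy in electronic energy between the minima at the two ends of the path at B3LYP-D3(BJ)/def2-SVP in the gas phase that comes to -8.2 kcal/mol.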